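In `C[C:7]1=[C:6](C(F)(F)F)[CH2:3][N:1]=[N:5][CH2:4]1` a methyl group sits on C7 and a trifluoromethyl group on C6, and these two carbons share the one carbon-carbon double bond of the ring. Next to them stand two methylene carbons: C3 is bonded to C6, on the side of the trifluoromethyl group, and C4 is bonded to C7, on the side of the methyl group. Each methylene carbon holds one nitrogen, C3 holds N1 and C4 holds N5, and the two nitrogens are joined by a double bond and carry no other substituent. The ring counts six atoms. The two carbon-nitrogen bonds of the ring are different bonds as drawn: one belongs to the half with the trifluoromethyl group, the other to the half with the methyl group. The step as drawn is `C[C:7]1=[C:6](C(F)(F)F)[CH2:3][N:1]=[N:5][CH2:4]1>>C[C:7]([C:6](C(F)(F)F)=[CH2:3])=[CH2:4].[N:1]#[N:5]`. One molecule stands on the left and two on the right, the diene `[CH2:4]=[C:7](C)[C:6](=[CH2:3])C(F)(F)F` and dinitrogen `[N:1]#[N:5]`. What is left of the ring on the product side? All four ring carbons stay in one chain, C3, C6, C7, C4, with the methyl group still on C7 and the trifluoromethyl group still on C6. The two nitrogens leave as one molecule, so both carbon-nitrogen bonds of the ring must break. The methylene carbons become the two ends of the diene. The bonds balance: the two carbon-nitrogen bonds and the second bond between C6 and C7 are given up, and a second bond between C3 and C6, a second bond between C7 and C4 and a third bond between N5 and N1 are gained. No structure was relaxed in a solvent: each number there rests on single points at the gas-phase geometries and is set against the gas phase; energies are electronic, at B3LYP-D3(BJ)/def2-SVP, the barrier counted from the minimum at the reactant end of the path; 0.5 kcal/mol or less counts as about the same. In the calculation, this extrusion of dinitrogen carries a barrier of 10.7 kcal/mol in the gas phase. The conductor-like model raises the barrier by 2.2 kcal/mol in acetonitrile and raises it by 1.2 kcal/mol in toluene. SMD raises the barrier by 3.1 kcal/mol in acetonitrile and raises it by 1.8 kcal/mol in toluene. For acetonitrile SMD leaves the barrier 0.9 kcal/mol above the conductor-like model's, the larger of the two gaps between the models. Charges are IAO charges. The labelled atoms are the six ring atoms of the reactant as drawn, C3, C4, C6, C7, N1 and N5: C3-N1 and C4-N5 break, C3-C6 and C7-C4 rise to double bonds, N5-N1 rises to a triple bond and C6-C7 drops to a single bond. The labelled atoms bear about as much charge, whatever its sign, at the transition state as at the reactant end of the path. Of every 100 steps computed alike whose labelled atoms bear about as much charge, signs aside, at the transition state, acetonitrile in the conductor-like model lowers the barrier in 51, leaves it about the same in 33 and raises it in 16: this step is one of the 16 with the higher barrier; in SMD acetonitrile raises this step's barrier.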